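`COC(=O)C[N+:9](=[CH2:1])[O-:4].C[C:7]#[CH:6]>>COC(=O)C[N:9]1[CH2:1][C:7](C)=[CH:6][O:4]1`

`CC[N+:9](=[CH2:1])[O-:4].C[C:7]#[CH:6]>>CC[N:9]1[CH2:1][C:7](C)=[CH:6][O:4]1`

As drawn, from left to right, either reaction is a 1,3-dipolar cycloaddition of a nitrone to an alkyne.

Same in both: the alkyne partner is propyne, with a methyl group on C7 and a hydrogen on the terminal carbon C6. Same too is the nitrone core: the methylene carbon C1 is double-bonded to N9, which carries the positive formal charge, and O4, single-bonded to N9, carries the negative one. In both reactions C1-C7 forms and O4-C6 forms, and no bond breaks outright. C1-N9 is double in the nitrone and single in the product; C7-C6 is triple in propyne and double in the product.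

The one changed group stands on N9: the (methoxycarbonyl)methyl member has a methylene linked to a methyl ester there, and the ethyl member has an ethyl group. This group sits directly on a reacting atom. N9 takes no new bond itself, but it is bonded to C1 and O4, the two nitrone atoms that gain one. Each product is a neutral five-membered ring running N9, C1, C7, C6, O4 and back to N9, with the methyl group still on C7 and the changed group still on N9.

All barriers here are electronic energies in the gas phase; two barriers that lie 1.0 kcal/mol or less apart count as too close to call; one set of geometries, from B3LYP-D3(BJ)/def2-SVP, serves both levels; the zero of both barriers is the separated molecules.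

At B3LYP-D3(BJ)/def2-SVP the barrier is 7.6 kcal/mol for the (methoxycarbonyl)methyl member and 12.0 kcal/mol for the ethyl member; the (methoxycarbonyl)methyl member's is the lower by 4.4 kcal/mol.

The barriers at ωB97M-V/def2-TZVP are 13.3 kcal/mol for the (methoxycarbonyl)methyl member and 16.7 kcal/mol for the ethyl member; the gap is 3.4 kcal/mol, and the lower barrier is the (methoxycarbonyl)methyl member's.

From B3LYP-D3(BJ)/def2-SVP to ωB97M-V/def2-TZVP the (methoxycarbonyl)methyl member's barrier moves by +5.7 kcal/mol and the ethyl member's by +4.7 kcal/mol; taken as the ethyl member's barrier less the (methoxycarbonyl)methyl member's, the gap is +4.4 kcal/mol at B3LYP-D3(BJ)/def2-SVP and +3.4 kcal/mol at ωB97M-V/def2-TZVP, a move of 1.0 kcal/mol.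

With 258 pairs of 264 reactions of this class counted, a gap moves by 0.5 kcal/mol in the median where a barrier moves by 4.9 kcal/mol (sizes alone), and by 1.0 kcal/mol or less in eight pairs of ten; among the 180 pairs with a called gap at B3LYP-D3(BJ)/def2-SVP the order is the same at ωB97M-V/def2-TZVP for 148, the other way round for 1 and too close to call for 31; this pair is among those counted.

When a further pair of the class is taken up, the gap at B3LYP-D3(BJ)/def2-SVP stands for the gap at ωB97M-V/def2-TZVP, give or take 1.0 kcal/mol in eight cases of ten; the barriers themselves move at least twice as far: 4.9 kcal/mol in the median against 0.5 kcal/mol; what is counted is what the change of level does to a pair's gap, not the error of either level.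

The gap of this pair moves by 1.0 kcal/mol, which lies within the 1.0 kcal/mol that covers eight cases of ten; and the order stands: the lower barrier is the (methoxycarbonyl)methyl member's at B3LYP-D3(BJ)/def2-SVP and at ωB97M-V/def2-TZVP.

How often such an estimate holds was counted on some computed cases of the class; for further cases it may hold less often.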